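I start with the ring: at the saddle point of `C[C:2](C)=[CH:5]N.C[C:7](=O)[NH2:8]>>C[C:7](=O)[C:2](C)(C)[CH:5](N)[NH2:8]`, the reacting atoms C2, C5, N8 and C7 form a ring of four. Now the structures. C2 carries two methyl groups and is double-bonded to C5. C5 carries an amino group. C7 is the carbonyl carbon of the amide, with a methyl group on it, and N8 is the amide nitrogen. I read off the changes. C7-N8 breaks. C7-C2 forms. N8-C5 forms. C2-C5 drops to a single bond. So C2 has four carbon neighbours in the product, and C5 carries two amino groups.

I fix the geometries next. The saddle point and the minima on both sides were optimised at B3LYP-D3(BJ)/def2-SVP. Every other level here is a single point on those geometries.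

Three questions stand open. How high is the barrier at the geometry's own level? What does each of the other two levels give? By how much does each of those differ from the geometry's own level?

I need the convention before any energy. The level is B3LYP-D3(BJ)/def2-SVP in the gas phase and the energies are given in electronic energy, unless something else is named; a barrier is counted from the separated molecules.

I take the first question now. The calculation yields a barrier in electronic energy above the separated molecules at B3LYP-D3(BJ)/def2-SVP in the gas phase that comes to 43.2 kcal/mol. On to the second question. A single point on those structures gives a barrier in electronic energy above the separated molecules at M06-2X/def2-TZVP//B3LYP-D3(BJ)/def2-SVP in the gas phase that comes to 46.6 kcal/mol. The remaining single point returns a barrier in electronic energy above the separated molecules at ωB97M-V/def2-TZVP//B3LYP-D3(BJ)/def2-SVP in the gas phase that comes to 45.3 kcal/mol.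

Now the third question, in the same order. In electronic energy in the gas phase, the change from B3LYP-D3(BJ)/def2-SVP to M06-2X/def2-TZVP//B3LYP-D3(BJ)/def2-SVP raises the barrier, counted from the separated molecules, by 3.4 kcal/mol. I write that down and take the remaining one. In electronic energy in the gas phase, the change from B3LYP-D3(BJ)/def2-SVP to ωB97M-V/def2-TZVP//B3LYP-D3(BJ)/def2-SVP raises the barrier, counted from the separated molecules, by 2.1 kcal/mol.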